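A: In `C=[C:6](C)[N@H+:2](C)[O-:4]>>C=[C:6](C)[O:4][NH:2]C` two bonds change: C6-O4 forms and N2-C6 breaks. Which other reactions change the same two bonds, and what can they tell us about this barrier?

B: Start with the drawings. What is attached to what?

A: The reactant `C=[C:6](C)[N@H+:2](C)[O-:4]` has a nitrogen, N2, with a formal positive charge. It carries a hydrogen, a methyl group, the oxygen O4 with its formal negative charge, and the vinylic carbon C6. In the product `C=[C:6](C)[O:4][NH:2]C` the carbon C6 sits on O4, and O4 is still joined to N2. Both formal charges are gone.

B: So the isopropenyl group moves from nitrogen to the neighbouring oxygen. Which atoms take part at the saddle point?

A: N2, O4 and C6. The reacting atoms form a ring of three atoms at the transition state.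

B: Then how high is the climb? State the convention before you give an energy.

A: The convention is this: unless something else is named, an energy here is an electronic energy at ωB97M-V/def2-TZVP on geometries from B3LYP-D3(BJ)/def2-SVP in the gas phase, and a barrier is counted from the minimum at the reactant end of the path. For this migration the calculation finds a 35.0 kcal/mol barrier in electronic energy above the minimum at the reactant end of the path at ωB97M-V/def2-TZVP//B3LYP-D3(BJ)/def2-SVP in the gas phase.

B: And the other end of the path?

A: The optimised minima give a reaction energy of -18.0 kcal/mol in electronic energy between the minima at the two ends of the path at ωB97M-V/def2-TZVP//B3LYP-D3(BJ)/def2-SVP in the gas phase.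

B: Now your opening question. What counts as the same kind of reaction, and over how many is it counted?

A: Here is the answer in two parts.

What makes these reactions one class: C6-O4 forms, and N2-C6 breaks; one reactant molecule; the RGD1 data set, computed anew at B3LYP-D3(BJ)/def2-SVP. Nothing else is shared by rule.

The numbers of the class are counted over the 47 reactions of this class from the RGD1 data set that we have computed anew, each with a path of our own that joins its two ends.

B: Where does the middle of that set lie?

A: The anchor is a median barrier of the class of 27.2 kcal/mol in electronic energy above the minimum at the reactant end of the path. Toward the upper end stands a 90th-percentile barrier of the class of 35.3 kcal/mol. For the energy change, the card has a median reaction energy of the class of -24.0 kcal/mol in electronic energy.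

B: The median is not this reaction's barrier. What does the card say for our case when our case is taken out?

A: On that count, the class card's estimate of 26.9 kcal/mol for the barrier in electronic energy above the minimum at the reactant end of the path at ωB97M-V/def2-TZVP//B3LYP-D3(BJ)/def2-SVP in the gas phase, made without this reaction, came out 8.1 kcal/mol too low.

B: How does such an estimate do over the whole set?

A: The count over the set yields a mean absolute error of 8.0 kcal/mol for the card's own estimate of the barrier in electronic energy (the median of the other members), each member left out in turn.

B: Then the geometry. Between which lengths do the two bonds lie at the saddle points of the set?

A: For the breaking bond the card spans a 10th-percentile N2-C6 length of 1.53 Å at the transition states of the class and a 90th-percentile N2-C6 length of 1.99 Å. For the forming bond it has a 10th-percentile C6-O4 length of 1.65 Å.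

B: And our own saddle point?

A: The optimised structure shows lengths of 1.66 Å for C6-O4 and 1.60 Å for N2-C6 at the transition state.

B: How near did the card come for C6-O4?

A: There, the class card's estimate of 1.71 Å for C6-O4 at the transition state, made without this reaction, came out 0.05 Å too long.

B: And for N2-C6?

A: For that bond, the class card's estimate of 1.59 Å for N2-C6 at the transition state, made without this reaction, came out 0.01 Å too short.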